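The forecaster's first look fell on this step: `c1cc([C:5]#[C:1][CH2:7][S:8][CH:3]=[CH2:4])co1>>c1cc([C:5]([CH2:4][CH:3]=[S:8])=[C:1]=[CH2:7])co1`. The forecaster thought at once of six atoms shifting in one ring, with both bond changes passing through a single transition state. The step drawn here, read from left to right, is a propargyl Claisen-type [3,3]-sigmatropic rearrangement to an allene.

Take the drawing from the left. A furan ring hangs on C5, and C5 is triply bonded to C1. C1 carries the methylene carbon C7, C7 is tied to the sulfur S8, and S8 carries the vinyl group made of C3 and C4. The chain C5, C1, C7, S8, C3, C4 is six atoms long. On the right, C4-C5 is the new bond and S8-C7 is lost. C3-S8 rises to a double bond, C4-C3 drops to a single bond, and C7-C1 rises to a double bond. C1-C5 is triple on the left and double on the right. So the alkyne becomes an allene running through C5, C1 and C7, and the sulfur ends up doubly bonded to C3 in a thioaldehyde.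

The forecaster reasoned from these features toward the barrier. The forecaster reasoned that the furan ring on C5 should help a little through conjugation with the forming allene. The forecaster thought that the long, weak S8-C7 should break more easily than the matching bond in the oxygen analogue. A cost would come from building the allene out of the alkyne, and the thioaldehyde would bring little driving force. The barrier was expected to land somewhat below that of the oxygen analogue.

For the geometry, both changing bonds were expected to be long at the saddle point. S8-C7 should be stretched past its normal length, C4-C5 should still be long, and neither bond should be far advanced. The forecaster concluded that a step close to thermoneutral with the two bonds in rough balance should pass through a central transition state.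

Now the calculation. The level is ωB97M-V/def2-TZVP//B3LYP-D3(BJ)/def2-SVP in the gas phase, the energies are given in electronic energy and a barrier is counted from the minimum at the reactant end of the path, unless something else is named. How high is the climb out of the sulfide? The computed profile has a 28.6 kcal/mol barrier at ωB97M-V/def2-TZVP//B3LYP-D3(BJ)/def2-SVP in the gas phase, in electronic energy, above the minimum at the reactant end of the path. The blind forecast of 27.0 kcal/mol for the barrier in electronic energy above the minimum at the reactant end of the path at ωB97M-V/def2-TZVP//B3LYP-D3(BJ)/def2-SVP in the gas phase lies 1.6 kcal/mol under the calculated value and counts as a hit.

Next comes the bond to sulfur. The sulfide has S8-C7 at 1.85 Å at the reactant end of the path, and the optimised saddle point has S8-C7 at 2.35 Å at the transition state. The forecast of 2.35 Å for S8-C7 is exactly the calculated value and counts as a hit.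

The carbon pair at the other end of the chain comes next. The allene has C4-C5 at 1.52 Å at the product end of the path, and the saddle point has C4-C5 at 2.11 Å at the transition state. The forecast of 2.20 Å for C4-C5 is 0.09 Å longer than the calculated value and counts as a hit.

Bond orders give a second reading of the same structure. By bond order is meant the Wiberg bond order in the IAO basis, by charge the IAO charge, at B3LYP-D3(BJ)/def2-SVP. The saddle point carries a bond order of 0.39 for C4-C5 at the transition state and a bond order of 0.44 for S8-C7. Around the ring, the bonds that only change order carry a bond order of 1.42 for C3-S8 and a bond order of 1.50 for C7-C1. Beside them stand a bond order of 1.49 for C4-C3 and a bond order of 2.25 for C1-C5. On the sulfur atom, the sulfide shows a charge of 0.17 e on S8 at the reactant end of the path, and the saddle point shows a charge of -0.02 e on S8 at the transition state.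

How far has each bond come? C4-C5 has made 40% of its change in bond order. S8-C7 has made 55% of its change in bond order. The pair has a synchronicity of 0.84 at the transition state. On average the two forming and breaking bonds stand at 47% of their change in bond order at the transition state, and the blind forecast that the transition state would be central holds: the saddle point is central.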